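`C[Si](C)(C)O[C:2]1=[C:8](C)[CH2:11][CH:9]=[CH:10][CH2:4]1`

Note to self, one change only: the group on C2. The trimethylsiloxy member, `C[Si](C)(C)O[C:2]1=[C:8](C)[CH2:11][CH:9]=[CH:10][CH2:4]1`, has a trimethylsiloxy group there, and the isobutyl member, `CC(C)C[C:2]1=[C:8](C)[CH2:11][CH:9]=[CH:10][CH2:4]1`, has an isobutyl group on that same carbon. Everything else is shared, including the methyl group on C8.

The reaction as drawn for the first of them is `C[Si](C)(C)O[C:2]1=[C:8](C)[CH2:11][CH:9]=[CH:10][CH2:4]1>>C[Si](C)(C)O[c:2]1[c:8](C)[cH:11][cH:9][cH:10][cH:4]1.[H][H]`. Reading it: H4-C4 breaks, C11-H11 breaks and H4-H11 forms, all in the same step. C4 and C11 are the two saturated ring carbons, opposite each other in the six-membered ring, and each carries one of the two hydrogens that end up in the new molecule.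

Where does the varied group sit? C2 belongs to none of the three bonds that form or break, but it is bonded directly to C4, the atom that loses H4. C8 stands between C2 and C11, which puts C11 one atom further off.

Open questions: does the swap touch the barrier, and in which direction? Does the bond next to the group, H4-C4, come out of the transition state differently from C11-H11? Where does the step end?

Convention for these notes: unless something else is named, an energy here is an electronic energy at ωB97M-V/def2-TZVP on geometries from B3LYP-D3(BJ)/def2-SVP in the gas phase, and a barrier is counted from the reactant at its lowest located minimum. On the barrier, from the isobutyl member to the trimethylsiloxy member the barrier in electronic energy above the reactant at its lowest located minimum at ωB97M-V/def2-TZVP//B3LYP-D3(BJ)/def2-SVP in the gas phase goes up by 2.2 kcal/mol, from 48.9 kcal/mol to 51.1 kcal/mol.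

Now the two transition states, beginning with the bonds to the ring carbons. Bond orders are Wiberg bond orders in the IAO basis, at B3LYP-D3(BJ)/def2-SVP. Which has come further in the trimethylsiloxy member, H4-C4 beside the group or C11-H11 across the ring? At the transition state of the trimethylsiloxy member, C11-H11 and H4-C4 are about equally far along. Same question for the isobutyl member: H4-C4 and C11-H11 are about equally far along at the transition state of the isobutyl member.

Where does the saddle point lie along the path? The transition state is central in both members.

Next, H4-H11, the new bond, and how evenly the three bonds change. The two members are about the same in the mean share of their change in bond order that the three forming and breaking bonds have made, the share of its change in bond order that H4-H11 has made, the share of its change in bond order that H4-C4 has made, the share of its change in bond order that C11-H11 has made and the synchronicity, all at the transition state.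

And the end of the step, with both products separated: the reaction energy in electronic energy between the separate, relaxed molecules of the two sides at ωB97M-V/def2-TZVP//B3LYP-D3(BJ)/def2-SVP in the gas phase for the isobutyl member, 0.8 kcal/mol, is lower than that for the trimethylsiloxy member, 2.0 kcal/mol.

One last pair to keep beside the barriers, from the method that supplied the geometries. The barrier in electronic energy above the reactant at its lowest located minimum at B3LYP-D3(BJ)/def2-SVP in the gas phase for the isobutyl member, 45.3 kcal/mol, is lower than that for the trimethylsiloxy member, 47.5 kcal/mol.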